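`O=c1o[cH:6][cH:9][cH:5][c:2]1C(F)(F)F.CC(C)(C)[C:7]#[CH:3]>>CC(C)(C)[C:7]1=[CH:3][C@H:6]2OC(=O)[C@:2]1(C(F)(F)F)[CH:5]=[CH:9]2`

`O=c1o[cH:6][cH:9][cH:5][c:2]1C(F)(F)F.c1csc([C:7]#[CH:3])c1>>O=C1O[C@H:6]2[CH:9]=[CH:5][C@:2]1(C(F)(F)F)[C:7](c1cccs1)=[CH:3]2`

Taken from left to right as drawn, each of the two reactions is a Diels-Alder reaction of a 2-pyrone with an alkyne.

The tert-butyl member and the 2-thienyl member share one molecule on the left-hand side: a six-membered pyrone ring made up of the ring oxygen, the carbonyl carbon, C2, C5, C9 and C6, with a trifluoromethyl group on C2 and hydrogen on each of C5, C9 and C6. Drawn with localised bonds, this ring has double bonds at C2-C5 and C9-C6. Beside it stands a terminal alkyne with the triple bond C7-C3; C3 carries hydrogen and C7 the group that distinguishes the members. On the right-hand side of each reaction stands a single molecule. Two bonds form, C2-C7 and C6-C3, and each joins one alkyne carbon to a carbon of the pyrone ring. C2-C5 drops to a single bond, C9-C6 drops to a single bond, C5-C9 rises to a double bond, and C7-C3 drops from a triple to a double bond. C2 and C6 are now bridgeheads, linked by three two-atom bridges: C5 and C9, C7 and C3, and the carbonyl carbon with the ring oxygen. The changed group is a tert-butyl group in the tert-butyl member and a 2-thienyl group, bound through the ring carbon next to sulfur, in the 2-thienyl member. On both sides of each reaction it sits on C7, an atom whose bonds change: on the left at the end of the triple bond, on the right at the new bond C2-C7 and the double bond C7-C3.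

The reaction energies compared are electronic ones, for the gas phase; the same structures, those optimised at B3LYP-D3(BJ)/def2-SVP, are used at both levels; a difference of 1.0 kcal/mol or less is too close to call; above that, the lower reaction energy is the more negative or less positive one; both reaction energies are defined alike: the difference between the separate, relaxed molecules of the two sides, with the left-hand side subtracted.

The tert-butyl member has a reaction energy of -27.3 kcal/mol at M06-2X/def2-TZVP, the 2-thienyl member one of -31.2 kcal/mol: the 2-thienyl member is lower in reaction energy by 3.9 kcal/mol.

At ωB97M-V/def2-TZVP the reaction energy of the tert-butyl member is -32.1 kcal/mol and that of the 2-thienyl member -36.4 kcal/mol, so that the 2-thienyl member lies 4.3 kcal/mol lower.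

The 2-thienyl member's reaction energy less the tert-butyl member's equals the energy of an exchange on paper, in which the 2-thienyl member's reaction runs forwards and the tert-butyl member's backwards.

The step from M06-2X/def2-TZVP to ωB97M-V/def2-TZVP changes the reaction energy of the tert-butyl member by -4.8 kcal/mol and that of the 2-thienyl member by -5.2 kcal/mol; the difference was -3.9 kcal/mol and becomes -4.3 kcal/mol: a change of 0.4 kcal/mol.

Within the class (550 counted pairs from 320 reactions), this change of level shifts a reaction energy by 4.8 kcal/mol and the difference within a pair by 0.5 kcal/mol, median sizes; in eight pairs out of ten the difference changes by at most 0.8 kcal/mol; ranking is possible at M06-2X/def2-TZVP for 435 pairs: at ωB97M-V/def2-TZVP the ranking comes out the same in 402, opposite in none, too close to call in 33; the pairs counted for the class include this pair.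

In the case of one more pair from this class, carry the difference at M06-2X/def2-TZVP over unchanged; eight times out of ten the difference at ωB97M-V/def2-TZVP lies within 0.8 kcal/mol of that; of the 435 ranked pairs the ranking survives in 402; a difference changes by 0.5 kcal/mol in the median, a reaction energy on its own shifts by 4.8 kcal/mol: at least twice as much; the 0.8 kcal/mol reflects how the differences scatter, not how accurate either level is.

For this pair the rule is off by 0.4 kcal/mol, a miss within the 0.8 kcal/mol that covers eight pairs in ten; and the 2-thienyl member keeps the lower reaction energy from M06-2X/def2-TZVP to ωB97M-V/def2-TZVP.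

How often such an estimate holds was counted on some computed cases of the class; for further cases it may hold less often.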